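`[OH+]=C([CH:8]=[CH2:9])/[CH:3]=[CH:7]/C(F)(F)F`

Note for later, this one is worth redoing from the drawing. Start with what hangs where. The oxygen-bearing carbon sits in the middle of the chain, and the formal positive charge is drawn on its oxygen, which also carries a hydrogen. On one side of that carbon stands a vinyl group: C8 is attached directly, and C9 is the methylene end. On the other side stands C3, double-bonded to C7, and C7 carries the trifluoromethyl group. So the two outer alkene carbons are C9 and C7, one a plain methylene end, the other bearing the fluorinated group. The whole step as drawn: `[OH+]=C([CH:8]=[CH2:9])/[CH:3]=[CH:7]/C(F)(F)F>>OC1=[CH:3][C@@H:7](C(F)(F)F)[CH2:9][CH+:8]1`.

Now go through the two sides atom by atom. C9 keeps its two hydrogens, and it has one carbon neighbour on the left of the arrow and two on the right. C7 keeps its hydrogen and its trifluoromethyl group and gains C9 as a new neighbour, and it is a stereocentre in the product as drawn. So C9-C7 is the new bond, and joining the chain ends closes a ring. The ring in the product has five carbons. The oxygen ends up as a plain hydroxyl group, single-bonded to its carbon, and that carbon now has a double bond to C3 inside the ring. The formal positive charge is drawn on C8, right next to the hydroxyl-bearing carbon. No hydrogen changes place anywhere in this step, and the species carries one positive charge on both sides of the arrow. One bond forms, none breaks, and the rest is a reshuffling of double bonds.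

Energies are electronic, at B3LYP-D3(BJ)/def2-SVP; the barrier is counted from the minimum at the reactant end of the path; each number in a solvent rests on single points at the gas-phase geometries and is set against the gas phase; 0.5 kcal/mol or less counts as about the same. For this ring closure the calculation finds a barrier of 19.0 kcal/mol in the gas phase. Acetonitrile lowers the barrier by 0.3 kcal/mol in the conductor-like model and lowers it by 1.7 kcal/mol in SMD: the first counts as about the same as in the gas phase. Toluene lowers the barrier by 0.3 kcal/mol in the conductor-like model and lowers it by 1.2 kcal/mol in SMD: the first counts as about the same as in the gas phase. Between the two solvents in the conductor-like model the barrier differs by 0.0 kcal/mol, which counts as about the same. By charge is meant the IAO charge. The labelled atoms are C3 and C7, the alkene carbons on the trifluoromethyl side, and C8 and C9, the vinyl carbons; C9-C7 forms, while C9-C8 and C3-C7 each drop to a single bond. At the transition state the labelled atoms bear about as much charge, signs aside, as at the reactant end of the path. Of every 100 steps computed alike whose labelled atoms bear about as much charge, signs aside, at the transition state, acetonitrile in the conductor-like model lowers the barrier in 51, leaves it about the same in 33 and raises it in 16: this step is one of the 33 with about the same barrier; in SMD acetonitrile lowers this step's barrier.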